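Start with what sits on the reacting atoms. In `C/[N+:9]([O-:2])=[CH:6]/c1cccc(Cl)c1` the carbon C6 carries one hydrogen and a meta-chlorophenyl ring, and it is doubly bonded to N9. N9 carries a methyl group and O2, and the drawing gives N9 a positive formal charge and O2 a negative one. The three atoms C6, N9 and O2 form a chain with a carbon at one end and an oxygen at the other. In `C1CC1[C:5]#[CH:8]` the triple bond joins C5 and C8. C5 carries the cyclopropyl group and C8 carries a hydrogen, so the two ends of this partner differ.

What can these two partners do with each other? C6 and O2 must each find one end of the triple bond, and that can happen in two ways. On the substituted carbon at carbon path, drawn as `C/[N+:9]([O-:2])=[CH:6]/c1cccc(Cl)c1.C1CC1[C:5]#[CH:8]>>C[N:9]1[O:2][CH:8]=[C:5](C2CC2)[C@@H:6]1c1cccc(Cl)c1`, C6-C5 forms and O2-C8 forms, and the product is `C[N:9]1[O:2][CH:8]=[C:5](C2CC2)[C@@H:6]1c1cccc(Cl)c1`. On the substituted carbon at oxygen path, drawn as `C/[N+:9]([O-:2])=[CH:6]/c1cccc(Cl)c1.C1CC1[C:5]#[CH:8]>>C[N:9]1[O:2][C:5](C2CC2)=[CH:8][C@@H:6]1c1cccc(Cl)c1`, C6-C8 forms and O2-C5 forms, and the product is `C[N:9]1[O:2][C:5](C2CC2)=[CH:8][C@@H:6]1c1cccc(Cl)c1`. In each product a ring of five atoms holds N9 and O2 side by side, C5-C8 drops to a double bond, and C6-N9 drops to a single bond. The cyclopropyl group ends up on the ring carbon next to C6 on the one path and on the ring carbon next to O2 on the other.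

Which of the two should have the lower barrier? The forecaster reasoned that joining C6 to C5 would put the aryl ring and the cyclopropyl group on neighbouring atoms of the new ring. It reasoned that joining C6 to C8 would leave the cyclopropyl group beside O2, an atom with no substituent. The forecaster thought that the cyclopropyl group would act as a mild donor through its bent bonds and would make C8 the better nucleophilic site. The forecaster argued that C8 would then pair with the electrophilic C6, while O2 would engage C5. The forecaster expected that the two arguments would point the same way, and that the path joining C6 to C8 and O2 to C5 would have the lower barrier by a definite gap.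

The setting, unless another is named: electronic energy, ωB97M-V/def2-TZVP//B3LYP-D3(BJ)/def2-SVP, the gas phase, with a barrier measured from the separated molecules. The blind forecast that the substituted carbon at oxygen path would have the lower barrier holds: the barrier in electronic energy above the separated molecules at ωB97M-V/def2-TZVP//B3LYP-D3(BJ)/def2-SVP in the gas phase on the substituted carbon at oxygen path, 14.9 kcal/mol, is lower than that on the substituted carbon at carbon path, 16.0 kcal/mol. On the size of the gap, the blind forecast of 2.5 kcal/mol for the gap by which the substituted carbon at oxygen path would lie below the other, both barriers taken in electronic energy above the separated molecules at ωB97M-V/def2-TZVP//B3LYP-D3(BJ)/def2-SVP in the gas phase, came out 1.4 kcal/mol too large, which counts as a hit.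

What do the two saddle points look like? On each path the reacting atoms form a ring of five atoms at the transition state, with C6, N9, O2 and both alkyne carbons in it. Bond orders help to place each structure on its way, and the bond orders are of Wiberg's kind, in the IAO basis, at B3LYP-D3(BJ)/def2-SVP.

Take the path that joins C6 to C5. The optimised structure has C6-C5 at 2.22 Å and O2-C8 at 2.02 Å at the transition state of the substituted carbon at carbon path. In terms of bond order, C6-C5 has covered 33% of the way to its product bond order, and O2-C8 has covered 34% of the way to its product bond order. At the transition state of the substituted carbon at carbon path, O2-C8 and C6-C5 are about equally far along.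

Now the path that joins C6 to C8. The rival saddle point has C6-C8 at 2.17 Å and O2-C5 at 2.12 Å at the transition state of the substituted carbon at oxygen path. Here C6-C8 has covered 36% of the way to its product bond order, and O2-C5 has covered 29% of the way to its product bond order. The transition state is early in both paths.

Now the two paths side by side. The substituted carbon at oxygen path is favoured over the substituted carbon at carbon path, of the paths computed. In numbers, the barrier in electronic energy above the separated molecules at ωB97M-V/def2-TZVP//B3LYP-D3(BJ)/def2-SVP in the gas phase of the substituted carbon at oxygen path lies 1.1 kcal/mol below that of the substituted carbon at carbon path.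

Then the products drawn above. Each path has its own reaction energy, and the reaction energy in electronic energy between the separate, relaxed molecules of the two sides at ωB97M-V/def2-TZVP//B3LYP-D3(BJ)/def2-SVP in the gas phase on the substituted carbon at carbon path, -46.2 kcal/mol, is higher than that on the substituted carbon at oxygen path, -48.4 kcal/mol.

The final comparison takes the level of the geometries: the barrier in electronic energy above the separated molecules at B3LYP-D3(BJ)/def2-SVP in the gas phase on the substituted carbon at carbon path, 11.6 kcal/mol, and that on the substituted carbon at oxygen path, 11.0 kcal/mol, are about the same.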